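Start with what is drawn. The reactant `C[c:7]1[n:1][c:3](O)[nH][cH:2]1` is a five-membered ring holding two nitrogens. C7 carries a methyl group and sits between N1 and C2. C3 carries a hydroxyl group and sits between N1 and the ring nitrogen that bears a hydrogen. C2 has one hydrogen and is bonded to that same nitrogen on its other side. In the product `C[C:7]1=[N:1][C:3]2(O)N[CH:2]12` the methyl and hydroxyl groups are where they were, but the skeleton is now bicyclic.

Which bonds have to change to get there? C3 and C2 lie across the ring from each other, each joined to the nitrogen that bears a hydrogen. The new bond C3-C2 forms, so a three-membered ring and a four-membered ring share that bond in the product. On the other side of the molecule, C7-C2 and N1-C3 drop to single bonds, and C7-N1 is drawn as a plain double bond in the product. At the saddle point the reacting atoms C3 and C2 form a ring of three atoms together with the spectator nitrogen that bears a hydrogen.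

The saddle point and the minima on both sides of it were optimised at B3LYP-D3(BJ)/def2-SVP in the gas phase; the other levels are single points on those structures. A barrier quoted for this ring closure is always a barrier at some level. How high is the climb, and how does the number move when the level is changed?

A word on conventions: what follows is electronic energy at B3LYP-D3(BJ)/def2-SVP in the gas phase wherever nothing else is named, with each barrier counted from the minimum at the reactant end of the path.

Take the shifts one at a time, beginning with the dispersion correction. For this ring closure, at B3LYP-D3(BJ)/def2-SVP, in electronic energy, the D3(BJ) dispersion term moves the barrier, counted from the minimum at the reactant end of the path, by 0.4 kcal/mol, which counts as about the same.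

Next comes the change of both functional and basis set. Here in electronic energy in the gas phase, the change from B3LYP-D3(BJ)/def2-SVP to M06-2X/def2-TZVP//B3LYP-D3(BJ)/def2-SVP lowers the barrier, counted from the minimum at the reactant end of the path, by 4.7 kcal/mol.

Now the barriers themselves, in the same order of levels. The optimisation level yields a 96.8 kcal/mol barrier in electronic energy above the minimum at the reactant end of the path at B3LYP-D3(BJ)/def2-SVP in the gas phase. For the second level the calculation finds a 96.3 kcal/mol barrier in electronic energy above the minimum at the reactant end of the path at B3LYP/def2-SVP//B3LYP-D3(BJ)/def2-SVP in the gas phase. The third level returns a 92.1 kcal/mol barrier in electronic energy above the minimum at the reactant end of the path at M06-2X/def2-TZVP//B3LYP-D3(BJ)/def2-SVP in the gas phase.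

What does closing C3-C2 cost between the two minima? The geometry's own level has an 84.6 kcal/mol reaction energy in electronic energy between the minima at the two ends of the path at B3LYP-D3(BJ)/def2-SVP in the gas phase. The next level brings an 84.1 kcal/mol reaction energy in electronic energy between the minima at the two ends of the path at B3LYP/def2-SVP//B3LYP-D3(BJ)/def2-SVP in the gas phase. The last single point comes out as a 78.8 kcal/mol reaction energy in electronic energy between the minima at the two ends of the path at M06-2X/def2-TZVP//B3LYP-D3(BJ)/def2-SVP in the gas phase.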